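In `C[C@@H]1[C@@H](C(=O)N(C)C)[C@H:1]2[CH:8]=[CH:2][C@@H:6]1[N:9]=[N:5]2>>C[C@@H]1[C@@H](C(=O)N(C)C)[CH:1]=[CH:8][CH:2]=[CH:6]1.[N:9]#[N:5]`, the ring carbon next to C1 carries a dimethylamide group, attached through its carbonyl carbon, and the ring carbon next to C6 carries a methyl group; these two substituted carbons are bonded to each other. C1 and C6 each bear one hydrogen. Beyond that carbon neighbour, C1 is joined to C8 and N5, and C6 to C2 and N9. C8 and C2, each with one hydrogen, are linked by a double bond. N9 and N5 are linked by a double bond as well, and they form a two-atom link between C1 and C6. In the reaction, C6-N9 breaks and N5-C1 breaks, and the two nitrogen atoms leave as dinitrogen, in which N9-N5 rises to a triple bond. C1-C8 rises to a double bond, C6-C2 rises to a double bond, and C8-C2 drops to a single bond. The carbon product is a single six-membered ring with two carbon-carbon double bonds, and each former nitrogen-bearing carbon now bears only its hydrogen and its ring bonds. This reaction's class has a card (the numbers of one class's reactions, counted together), which rests on 49 reactions of our own computing; each is, as drawn, a retro-Diels-Alder loss of dinitrogen from the bridged adduct of an azine and an alkene or allene; they all start from the adduct of 3-methyl-1,2,4,5-tetrazine, pyridazine or a 1,2,4-triazine, and a monosubstituted alkene, an (E)-1,2-disubstituted alkene, a 1,1-disubstituted or trisubstituted alkene, or a cyclopropene; they have 14 to 17 non-hydrogen atoms in all. Electronic energies throughout, at ωB97M-V/def2-TZVP//B3LYP-D3(BJ)/def2-SVP in the gas phase; barriers are measured from the minimum at the reactant end of the path. The barriers on the card centre on a median of 11.2 kcal/mol and, for eight of ten, stay between 9.3 kcal/mol and 12.3 kcal/mol. As an estimate for a member left out, the median of the others has a mean absolute error of 1.3 kcal/mol; for 88% of the members it lies within two kcal/mol. The card's estimate for this reaction, made without it, comes to 11.2 kcal/mol. The barrier that the calculation finds for this reaction is 10.2 kcal/mol. This barrier lies inside the span in which eight of ten of the card's barriers lie. The estimate came out 1.0 kcal/mol too high, a miss smaller than the card's mean error of 1.3 kcal/mol. The two breaking bonds go by length on the card: the shorter of each reaction with the shorter ones, the longer with the longer; at the saddle point, in eight of ten of the card's reactions the shorter breaking bond (C6-N9 here) measures between 1.77 Å and 1.82 Å; the card's estimate is 1.80 Å, the calculated length 1.80 Å; in eight of ten of the card's reactions the longer breaking bond (N5-C1 here) measures between 1.81 Å and 1.86 Å; the card's estimate is 1.83 Å, the calculated length 1.84 Å.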